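Start with what sits on the reacting atoms in this reaction: `Fc1ccc([N:5]=[N+:7]=[N-:9])cc1.C1COC(C[C:2]#[CH:8])O1>>Fc1ccc(-[n:5]2[n:7][n:9][cH:8][c:2]2CC2OCCO2)cc1`. N5, the end of the azide, carries a para-fluorophenyl ring. C2, the inner alkyne carbon, carries a methylene group that leads on to a ring. That ring is five-membered and holds two oxygens. C8, the terminal alkyne carbon, carries hydrogen.

The step drawn here, read from left to right, is a 1,3-dipolar cycloaddition of an azide to an alkyne.

What has to happen? N5-C2 forms and N9-C8 forms. The product contains a new five-membered ring of three nitrogens and two carbons.

What would you expect from these structures? The forecaster reasoned that the alkyne was activated by nothing. It reasoned that the aryl ring and the fluorine pulled only mildly on the azide. It judged that the partners lacked a push-pull match. It expected a sluggish thermal addition. Putting the chain beside the aryl ring should nudge the barrier upward. The forecaster reasoned that two new bonds and the new ring would outweigh the loss of one carbon-carbon pi bond and one nitrogen-nitrogen pi bond. It thought that the lost stabilisation of the azide would offset part of that gain. It expected a strongly exothermic step.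

Before any number, fix the convention: the level is ωB97M-V/def2-TZVP//B3LYP-D3(BJ)/def2-SVP in the gas phase, the energies are given in electronic energy and a barrier is counted from the separated molecules, unless something else is named.

How high is the saddle point? The calculation gives an 18.4 kcal/mol barrier in electronic energy above the separated molecules at ωB97M-V/def2-TZVP//B3LYP-D3(BJ)/def2-SVP in the gas phase. The blind forecast of 27.5 kcal/mol for the barrier in electronic energy above the separated molecules at ωB97M-V/def2-TZVP//B3LYP-D3(BJ)/def2-SVP in the gas phase lies 9.1 kcal/mol over the calculated value.

Is that the only number you could quote? Go through the kinds of energy. Zero-point energy is the energy of vibration that a molecule keeps even in its lowest state. Include it and you have a 19.2 kcal/mol barrier in electronic energy with zero-point energy above the separated molecules at ωB97M-V/def2-TZVP//B3LYP-D3(BJ)/def2-SVP in the gas phase. With enthalpy, the step has an 18.8 kcal/mol barrier in enthalpy above the separated molecules at ωB97M-V/def2-TZVP//B3LYP-D3(BJ)/def2-SVP in the gas phase. Turn to free energy and you meet a 32.4 kcal/mol barrier in free energy (harmonic, 1 atm) above the separated molecules at ωB97M-V/def2-TZVP//B3LYP-D3(BJ)/def2-SVP in the gas phase. Treat the low modes separately and you find a 33.5 kcal/mol barrier in free energy (low modes after Grimme, 1 atm) above the separated molecules at ωB97M-V/def2-TZVP//B3LYP-D3(BJ)/def2-SVP in the gas phase. Now change the standard state, and the harmonic treatment gives a 30.5 kcal/mol barrier in free energy (harmonic, 1 M) above the separated molecules at ωB97M-V/def2-TZVP//B3LYP-D3(BJ)/def2-SVP in the gas phase. Its counterpart for the low modes is a 31.6 kcal/mol barrier in free energy (low modes after Grimme, 1 M) above the separated molecules at ωB97M-V/def2-TZVP//B3LYP-D3(BJ)/def2-SVP in the gas phase.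

What happens if you keep the geometries and swap the method? On the geometries optimised at B3LYP-D3(BJ)/def2-SVP, the saddle point's and those of the minima on both sides, the barrier in electronic energy above the separated molecules in the gas phase comes to 11.5 kcal/mol at B3LYP-D3(BJ)/def2-SVP, 16.0 kcal/mol at B3LYP-D3(BJ)/def2-TZVP, 15.7 kcal/mol at ωB97X-D/def2-SVP, 20.1 kcal/mol at ωB97X-D/def2-TZVP and 18.4 kcal/mol at ωB97M-V/def2-TZVP. Take the basis set: with B3LYP-D3(BJ)/def2-SVP as the reference, B3LYP-D3(BJ)/def2-TZVP//B3LYP-D3(BJ)/def2-SVP gives a barrier, counted from the separated molecules, that is 4.5 kcal/mol higher, in electronic energy in the gas phase. Take the functional: with B3LYP-D3(BJ)/def2-SVP as the reference, ωB97X-D/def2-SVP//B3LYP-D3(BJ)/def2-SVP gives a barrier, counted from the separated molecules, that is 4.2 kcal/mol higher, in electronic energy in the gas phase. Take both: with B3LYP-D3(BJ)/def2-SVP as the reference, ωB97X-D/def2-TZVP//B3LYP-D3(BJ)/def2-SVP gives a barrier, counted from the separated molecules, that is 8.6 kcal/mol higher, in electronic energy in the gas phase.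

Last, put a continuum around the molecules. The barrier, counted from the separated molecules, rises by 1.3 kcal/mol on the way from the gas phase into a conductor-like polarizable continuum model of toluene, at B3LYP-D3(BJ)/def2-SVP, in electronic energy. Next, the barrier, counted from the separated molecules, moves by 1.0 kcal/mol on the way from the gas phase into the SMD (solvation model based on density) continuum model of toluene, at B3LYP-D3(BJ)/def2-SVP, in electronic energy: the two values count as about the same. With the other solvent, the barrier, counted from the separated molecules, rises by 2.3 kcal/mol on the way from the gas phase into a conductor-like polarizable continuum model of acetonitrile, at B3LYP-D3(BJ)/def2-SVP, in electronic energy. In its second model, the barrier, counted from the separated molecules, rises by 1.7 kcal/mol on the way from the gas phase into the SMD (solvation model based on density) continuum model of acetonitrile, at B3LYP-D3(BJ)/def2-SVP, in electronic energy.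

Where does the step lead? The step has a reaction energy that comes to -74.7 kcal/mol in electronic energy between the separate, relaxed molecules of the two sides at ωB97M-V/def2-TZVP//B3LYP-D3(BJ)/def2-SVP in the gas phase. The blind forecast of -62.0 kcal/mol for the reaction energy in electronic energy between the separate, relaxed molecules of the two sides at ωB97M-V/def2-TZVP//B3LYP-D3(BJ)/def2-SVP in the gas phase lies 12.7 kcal/mol over the calculated value. The path shows a reaction energy that comes to -65.4 kcal/mol in electronic energy between the minima at the two ends of the path at ωB97M-V/def2-TZVP//B3LYP-D3(BJ)/def2-SVP in the gas phase. The calculation adds a reaction energy that comes to -63.3 kcal/mol in electronic energy between the minima at the two ends of the path at B3LYP-D3(BJ)/def2-SVP in the gas phase.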